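Question: which bonds does `C/[CH:4]=[N+:6](/C)[O-:1].C/[CH:5]=[N:9]/C>>C[C@H:4]1[N:6](C)[O:1][N:9](C)[C@@H:5]1C` make and break, and what sits at its reacting atoms? As drawn, from left to right, this step is a 1,3-dipolar cycloaddition of a nitrone to an imine. This way round is one of two ways in which these two partners could add; calculation alone does not settle which way such partners take in an experiment. Two bonds form, C4-C5 and O1-N9, and none breaks: C4-N6 drops to a single bond, and C5-N9 drops to a single bond. In the nitrone, C4 carries a methyl group and a hydrogen and is double-bonded to N6, while N6 carries a methyl group, O1 and the formal positive charge, and O1 holds the formal negative charge. In the imine, C5 carries a methyl group and a hydrogen, and N9 carries a methyl group. The product is a neutral five-membered ring of C4, N6, O1, N9 and C5, in which C4 and C5 are neighbouring stereocentres, each drawn with a defined configuration. As its zero a barrier has the separated molecules; every barrier here is an electronic energy at B3LYP-D3(BJ)/def2-SVP; the structures are the gas-phase ones throughout, and a solvent model is laid on them in single-point calculations. For this step a barrier of 24.3 kcal/mol in a conductor-like polarizable continuum model of acetonitrile stands beside one of 23.7 kcal/mol in the SMD (solvation model based on density) continuum model of acetonitrile, and the shift is -0.6 kcal/mol. In the class as counted, 65 steps, eight of ten shifts lie from -1.7 kcal/mol to -0.6 kcal/mol, around a median of -1.1 kcal/mol; this step, itself not counted, lies at the upper edge of that span; this step carries the note above, and most steps with such a note were left out of such counts. Should a further step of the class come up, take 1.1 kcal/mol off its barrier in the conductor-like model of acetonitrile to estimate the one in the SMD model of acetonitrile; the margin on that is 0.6 kcal/mol, the farthest that the span runs from its median; the margin is on the shift alone, not on how true either model is; at 0.6 kcal/mol the margin is over half of the median's 1.1 kcal/mol: the rule says which way the barrier shifts rather than how far. For the step at hand, 24.3 kcal/mol less 1.1 kcal/mol gives 23.2 kcal/mol, beside 23.7 kcal/mol computed in the SMD model of acetonitrile, so that 0.5 kcal/mol lies between the two, inside the margin; the barrier in the conductor-like model of acetonitrile, left as it is, lies 0.6 kcal/mol from the value computed in the SMD model of acetonitrile.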